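`FC(F)[C@@:2]12O[C@@H:9]([CH:1]=[CH:8]1)[C:4](C(F)(F)F)=[C:7]2C(F)(F)F>>FC(F)[c:2]1o[cH:9][c:4](C(F)(F)F)[c:7]1C(F)(F)F.[CH:8]#[CH:1]`

`Fc1cccc([C@:2]23O[C@H:9]([CH:1]=[CH:8]2)[C:4](C(F)(F)F)=[C:7]3C(F)(F)F)c1>>Fc1cccc(-[c:2]2o[cH:9][c:4](C(F)(F)F)[c:7]2C(F)(F)F)c1.[CH:8]#[CH:1]`

Taken from left to right as drawn, the one reaction is a retro-Diels-Alder loss of an alkyne from a 7-oxanorbornadiene to a furan and so is the other.

The single change between the two structures is the group on C2: a difluoromethyl group in the difluoromethyl member, a 3-fluorophenyl group in the 3-fluorophenyl member. On the left-hand side of each reaction stands one molecule, a bridged bicycle: C2 and C9 are its bridgeheads, linked through the ring oxygen, through C7 and C4, and through C8 and C1. On the right-hand side stand two molecules: a furan whose ring holds C2, the oxygen, C9, C4 and C7, and the alkyne made of C8 and C1.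

In both reactions two bonds break: C2-C8 and C9-C1. The drawing shows no bond between atoms that were unconnected on the left-hand side. C1-C8 rises to a triple bond. C2-C7 rises to a double bond, and so does C4-C9. C7-C4 drops to a single bond.

The changed group stands on C2 on both sides. On the left-hand side that is a bridgehead whose bond to C8 breaks; on the right-hand side it is a furan carbon next to the oxygen, with a double bond to C7. The other broken bond, C9-C1, is not on C2: C9 is reached from C2 through the oxygen, C1 through C8.

Which member has the lower, that is the more negative, reaction energy is said only for differences above 1.0 kcal/mol; right-hand side less left-hand side, taken between the separate, relaxed molecules of the two sides: that is either member's reaction energy; the same structures, those optimised in the gas phase, are used in both media; what is compared throughout is the electronic reaction energy at B3LYP-D3(BJ)/def2-SVP.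

The difluoromethyl member has a reaction energy of 18.1 kcal/mol in the gas phase, the 3-fluorophenyl member one of 12.1 kcal/mol: the 3-fluorophenyl member is lower in reaction energy by 6.0 kcal/mol.

In a conductor-like polarizable continuum model of acetonitrile the difluoromethyl member shows a reaction energy of 15.7 kcal/mol, the 3-fluorophenyl member one of 10.6 kcal/mol; the two differ by 5.1 kcal/mol, with the 3-fluorophenyl member the lower.

Run the 3-fluorophenyl member's reaction forwards and the difluoromethyl member's backwards, on paper: the energy of that exchange is the 3-fluorophenyl member's reaction energy less the difluoromethyl member's.

The difluoromethyl member's reaction energy shifts by -2.4 kcal/mol between the gas phase and the conductor-like model of acetonitrile; the 3-fluorophenyl member's shifts by -1.5 kcal/mol; that takes the difference from -6.0 kcal/mol to -5.1 kcal/mol: a change of 0.9 kcal/mol.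

In this class, where 202 pairs of 157 reactions are counted, by size, reaction energies shift by 1.0 kcal/mol in the median and differences change by 0.4 kcal/mol; eight in ten differences change by no more than 0.8 kcal/mol; a lower member is named in the gas phase in 108 pairs; in the conductor-like model of acetonitrile that member stays lower in 99, gives way in none, and the call is too close in 9; that count includes this pair.

If a further pair from the class is to be judged, estimate the difference in the conductor-like model of acetonitrile by the one in the gas phase; eight times out of ten the two lie within 0.8 kcal/mol; the lower member stays the lower in 99 of 108 pairs that can be ranked; for a single reaction energy the median shift is 1.0 kcal/mol, two times the difference's 0.4 kcal/mol or more; agreement between the two settings is counted; the accuracy of the continuum model is a separate matter.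

For this pair the rule is off by 0.9 kcal/mol, a miss outside the 0.8 kcal/mol that covers eight pairs in ten; in the gas phase as in the conductor-like model of acetonitrile, the lower reaction energy belongs to the 3-fluorophenyl member.

How often such an estimate holds was counted on some computed cases of the class; for further cases it may hold less often.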